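`CO[C:7]1=[C:6](c2ncco2)[CH2:8][C:9](=O)[O:2][CH2:5]1`

A methoxy group sits on C7 and an oxazole ring sits on its neighbour C6, and these two carbons share the double bond of the ring. C6 is also bonded to the methylene carbon C8, which is bonded to the carbonyl carbon C9. C7 is also bonded to the methylene carbon C5, which carries the ring oxygen O2, and O2 is bonded to C9. The lactone ring of the reactant has six members. The step as drawn is `CO[C:7]1=[C:6](c2ncco2)[CH2:8][C:9](=O)[O:2][CH2:5]1>>CO[C:7]([C:6](c1ncco1)=[CH2:8])=[CH2:5].O=[C:9]=[O:2]`.

As drawn, from left to right, this step is a retro-hetero-Diels-Alder loss of carbon dioxide from a 3,6-dihydro-2-pyranone to a diene.

Which bonds are involved? C8-C9 breaks and C5-O2 breaks. C8-C6 rises to a double bond, C7-C5 rises to a double bond, C6-C7 drops to a single bond, and O2-C9 rises to a double bond. The methoxy group stays on C7 and the oxazole stays on C6, while C5 and C8 become the two methylene ends of the diene. C9 leaves with O2 and the carbonyl oxygen as carbon dioxide.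

What would one expect from these structures? The forecaster reasoned that six electrons would move around the ring in a single transition state, with no intermediate on the way. The forecaster judged the two breaking bonds to be unequal. It reasoned that C7, with its methoxy group, would support C5 as C5-O2 stretched, but it was probably mistaken about the methoxy group, which sits on the middle carbon of the allyl unit and so cannot stabilise a positive charge on C5 by resonance. It thought that a carbon-carbon bond such as C8-C9 would be less willing to stretch early. The forecaster concluded that C5-O2 would change ahead of C8-C9.

Where should the transition state lie, and how high? The forecaster reasoned that the loss of carbon dioxide would be roughly thermoneutral to mildly uphill, and that the transition state should therefore lie late, with both ring bonds already long. The forecaster thought that the methoxy group and the oxazole would bring the barrier down somewhat from that of an unsubstituted ring.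

Now the calculation takes over. Throughout, energies are given in electronic energy at B3LYP-D3(BJ)/def2-SVP in the gas phase, unless something else is named, and a barrier is counted from the minimum at the reactant end of the path. Here the bond orders are of Wiberg's kind, in the IAO basis and the charges are IAO charges.

How many stages does the path have? The blind forecast that the path would run in one stage holds: the path runs in one stage.

The two ring bonds to look at are C8-C9 and C5-O2. Along the computed path, at 3% of the stretch of the path in which the bonds change the electronic energy at B3LYP-D3(BJ)/def2-SVP in the gas phase is 14.2 kcal/mol above the minimum at the reactant end of the path, with C8-C9 at 1.52 Å (bond order 0.95), C5-O2 at 1.62 Å (0.85).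

Where does the transition state lie? The transition state comes at 51% of the stretch of the path in which the bonds change. On its position: the blind forecast that the transition state would be late does not hold: judged by how far the bond changes have come, the transition state is central.

How high is that saddle point? The climb to it comes out as a barrier of 41.0 kcal/mol in electronic energy above the minimum at the reactant end of the path at B3LYP-D3(BJ)/def2-SVP in the gas phase. Recomputed, the same climb stands at a barrier of 48.6 kcal/mol in electronic energy above the minimum at the reactant end of the path at ωB97M-V/def2-TZVP//B3LYP-D3(BJ)/def2-SVP in the gas phase. As for the height, the blind forecast of 33.0 kcal/mol for the barrier in electronic energy above the minimum at the reactant end of the path at B3LYP-D3(BJ)/def2-SVP in the gas phase came out 8.0 kcal/mol too low.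

Do the two ring bonds change together, or one after the other? C5-O2 is half changed at 38% of the stretch of the path in which the bonds change, and C8-C9 is half changed at 64% of that stretch. At the transition state, C8-C9 is less advanced than C5-O2. The blind forecast that C5-O2 would change before C8-C9 along the path holds: along the path C5-O2 changes before C8-C9.

Past the transition state, the same two ring bonds call for a second look. In the optimised structures along the path, at 75% of the stretch of the path in which the bonds change the electronic energy at B3LYP-D3(BJ)/def2-SVP in the gas phase is 32.9 kcal/mol above the minimum at the reactant end of the path, with C8-C9 at 2.00 Å (bond order 0.31), C5-O2 at 2.43 Å (0.06). At 75% of that stretch the path is not yet at its end: the energy there lies 37.8 kcal/mol above the minimum at the product end of the path. The calculation gives a reaction energy of -4.9 kcal/mol in electronic energy between the minima at the two ends of the path at B3LYP-D3(BJ)/def2-SVP in the gas phase. At this level and between these minima, the step comes out downhill, below the forecast of roughly thermoneutral to mildly uphill.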